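`C[C:6]1=[C:7](c2cccc(F)c2)[CH2:1]O[CH2:8]1>>C[c:6]1[c:7](-c2cccc(F)c2)[cH:1]o[cH:8]1.[H][H]`

`C[C:6]1=[C:7](Oc2ccccc2)[CH2:1]O[CH2:8]1>>C[c:6]1[c:7](Oc2ccccc2)[cH:1]o[cH:8]1.[H][H]`

The pair shown is made of two reactions of a single class: from left to right as drawn, a loss of dihydrogen from a five-membered ring (a 1,4-elimination across the ring) each time.

In the 3-fluorophenyl member and the phenoxy member alike, the ring has five atoms, C1, C7, C6, C8 and an oxygen between C1 and C8, and C6 carries a methyl group. On the left-hand side of each reaction stands a single molecule, with a double bond between C6 and C7 and with C1 and C8 as methylene carbons. On the right-hand side stand two molecules, a furan ring and dihydrogen. The bond H1-H8 is new, and it makes up the dihydrogen molecule. H1-C1 and C8-H8 are gone, which leaves one hydrogen each on C1 and C8. C7-C6 drops to a single bond, while C1-C7 and C6-C8 each rise to a double bond. The one group that is changed stands on C7, on both sides of each reaction. In the 3-fluorophenyl member it is the 3-fluorophenyl group, joined to C7 through a ring carbon; in the phenoxy member it is the phenoxy group, joined to C7 through its oxygen. C7 is itself an atom whose ring bonds change. It is bonded to C1, which holds H1 on the left-hand side, and it is separated by C6 from C8, which holds H8.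

Both reaction energies are defined alike: the difference between the separate, relaxed molecules of the two sides, with the left-hand side subtracted; the reaction energies compared are electronic ones, for the gas phase; the same structures, those optimised at B3LYP-D3(BJ)/def2-SVP, are used at both levels; a difference of 1.0 kcal/mol or less is too close to call; above that, the lower reaction energy is the more negative or less positive one.

The 3-fluorophenyl member's reaction energy at B3LYP-D3(BJ)/def2-SVP amounts to 14.3 kcal/mol, the phenoxy member's to 15.5 kcal/mol; the difference comes to 1.2 kcal/mol, and the lower value belongs to the 3-fluorophenyl member.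

At ωB97M-V/def2-TZVP, 15.7 kcal/mol is computed as the reaction energy of the 3-fluorophenyl member, 17.0 kcal/mol as that of the phenoxy member: the 3-fluorophenyl member is lower in reaction energy by 1.3 kcal/mol.

The phenoxy member's reaction energy less the 3-fluorophenyl member's equals the energy of an exchange on paper, in which the phenoxy member's reaction runs forwards and the 3-fluorophenyl member's backwards.

Putting ωB97M-V/def2-TZVP in place of B3LYP-D3(BJ)/def2-SVP shifts the 3-fluorophenyl member's reaction energy by +1.4 kcal/mol and the phenoxy member's by +1.5 kcal/mol; the difference was +1.2 kcal/mol and becomes +1.3 kcal/mol: a change of 0.1 kcal/mol.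

From 178 reactions of this class 213 pairs were formed and counted: by size, reaction energies shift by 1.5 kcal/mol in the median and differences change by 0.1 kcal/mol; eight in ten differences change by no more than 0.3 kcal/mol; ranking is possible at B3LYP-D3(BJ)/def2-SVP for 88 pairs: at ωB97M-V/def2-TZVP the ranking comes out the same in 83, opposite in none, too close to call in 5; this pair was itself counted.

Looking ahead to the next pair of this class, the difference at B3LYP-D3(BJ)/def2-SVP serves as the estimate at ωB97M-V/def2-TZVP, to within 0.3 kcal/mol eight times out of ten; the lower member stays the lower in 83 of 88 pairs that can be ranked; one reaction energy alone shifts by 1.5 kcal/mol in the median, at least double the 0.1 kcal/mol of a difference; what is measured is the change of level, not the error of either level.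

This pair: a change of 0.1 kcal/mol in the difference, within the 0.3 kcal/mol that covers eight pairs in ten; the ranking is the same both times: the 3-fluorophenyl member lies lower at B3LYP-D3(BJ)/def2-SVP and at ωB97M-V/def2-TZVP.

How often such an estimate holds was counted on some computed cases of the class; for further cases it may hold less often.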